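How high is the barrier for this one step, and where does the step end? Here is the reaction as drawn: `O=C1C(O)=C(c2cc(O)c(OC[CH:9]=[CH2:7])[c:8]c2)C(=O)C(O)=C1c1ccc(O)cc1>>O=C1C(O)=C(c2cc(O)c3[c:8](c2)[CH2:7][CH:9]CO3)C(=O)C(O)=C1c1ccc(O)cc1`. The drawing shows an attack of an aryl radical on an allyl group that makes a six-membered ring.

Read the left side with me. What carries the unpaired electron? C8, an aromatic ring carbon with no hydrogen on it. What sits beside C8? On one side, the ring carbon that bears the oxygen of the allyl group. That oxygen carries a methylene carbon, then comes C9, and C7 is the terminal carbon, joined to C9 by a double bond.

Now compare the right side. Which bonds change? C7-C8 forms, C7-C9 drops to a single bond, and no bond breaks as drawn. The radical centre now sits on C9, inside the new ring.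

What about the double bond before anything happens? The reactant has C7-C9 measuring 1.32 Å in the path's first minimum. How far apart are C7 and C8 when the energy peaks, and what has become of C7-C9 there? The calculation returns a C7-C8 distance of 2.33 Å in the transition structure, with a C7-C9 distance of 1.34 Å in the transition structure. Compare the other side: the computed structure shows a C7-C8 separation of 1.51 Å at the end of the path, beside C7-C9 at 1.48 Å at the product end of the path.

So what does the step cost? A word on the energies: barriers count from the minimum at the start of the path, as gas-phase electronic energy. A neural network potential named OrbMol v2 yielded the energies and structures. For this step you get a barrier that comes to 7.5 kcal/mol. And where does it finish? The step closes with a reaction energy that comes to -38.3 kcal/mol between the path's two minima. The path was followed from a single starting conformer. The potential was fitted to ωB97M-V/def2-TZVPD.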